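In `COC(=O)[C:5]1=[C:9](CC#N)[CH2:8][C:2](=O)[O:1][CH2:3]1>>COC(=O)[C:5]([C:9](CC#N)=[CH2:8])=[CH2:3].O=[C:2]=[O:1]` the bonds that have to be broken are C8-C2 and C3-O1.

The step drawn here, read from left to right, is a retro-hetero-Diels-Alder loss of carbon dioxide from a 3,6-dihydro-2-pyranone to a diene.

What is the reactant? It is a six-membered ring of five carbons and one oxygen, running C5, C9, C8, C2, O1, C3 and back to C5. C2 is a carbonyl carbon: it bears O1 and an unlabelled oxygen joined to it by a double bond. O1 links C2 to the methylene carbon C3. The one carbon-carbon double bond of the ring is C5-C9.

What sits at the reacting atoms? C5 carries a methyl ester group and C9 a cyanomethyl group. C8 and C3 are methylene carbons, each with two hydrogens and no other substituent. Neither the ester group nor the cyanomethyl group has a bond that changes as drawn.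

What becomes of the bonds that stay? C8-C9 rises to a double bond. C5-C3 rises to a double bond. O1-C2 rises to a double bond. C9-C5 drops to a single bond. No new bond joins atoms that were apart in the reactant, and no hydrogen changes its atom.

What comes out? The ring is gone, and there are two molecules. One is the open-chain diene `[CH2:8]=[C:9](CC#N)[C:5](=[CH2:3])C(=O)OC`, with C8 and C3 as its two methylene ends, the ester group on C5 and the cyanomethyl group on C9. The other is carbon dioxide, `O=[C:2]=[O:1]`, in which C2 bears two double bonds, one to O1 and one to the unlabelled oxygen.

Geometries from B3LYP-D3(BJ)/def2-SVP; on them electronic energies in the gas phase, barriers from the reactant at its lowest located minimum.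

Between M06-2X/def2-TZVP and ωB97M-V/def2-TZVP this step's barrier moves by -1.2 kcal/mol: from 48.3 kcal/mol to 47.1 kcal/mol. Its class, 476 steps computed alike, has a median of -1.4 kcal/mol for that change, with eight of ten from -1.8 kcal/mol to -0.9 kcal/mol: this step lies inside that span. In eight of ten or more of these steps the class's median, added to the barrier at M06-2X/def2-TZVP, gave the barrier at ωB97M-V/def2-TZVP to within 0.5 kcal/mol: on a next step of the class computed alike allow for that much. Held against this step: the sum, 46.9 kcal/mol, lies 0.2 kcal/mol from the barrier at ωB97M-V/def2-TZVP, 47.1 kcal/mol: inside the allowance.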